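Let us start at the reactant end of the path, with every bond still as drawn. You have `C[CH:2]([N:8]=[O:3])[C:4](N)=O`. Look at C2: it carries a methyl group, a hydrogen, the nitroso nitrogen N8 and the amide carbon C4. N8 is doubly bonded to O3, and C4 carries its own oxygen and an amino group. Now look at where the molecule is going, `C/[CH:2]=[N+:8](\[O-:3])[C:4](N)=O`. What is different? The amide carbon has left C2 and sits on N8. So C2-C4 breaks and C4-N8 forms. In the drawing, C2-N8 rises to a double bond and N8-O3 drops to a single bond, with a formal positive charge on N8 and a formal negative charge on O3.

Which atoms take part in the shift itself? C2, C4 and N8, and you can see that they are three neighbours: the reacting atoms form a ring of three atoms at the transition state.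

That leaves you with questions. Where on the path does the transition state lie? How far has each of the two bonds come there? How high is the climb?

Two conventions, so that you can read what comes next. On the bonds, by bond order is meant the Wiberg bond order in the IAO basis, by charge the IAO charge. On the energies, barriers are counted from the minimum at the reactant end of the path; unless something else is named they are given in electronic energy, in the gas phase, at B3LYP-D3(BJ)/def2-SVP.

Now walk along the path. Keep your eye on the amide carbon and on its two distances, one to C2 and one to N8. The calculation finds that at 3% of the stretch of the path in which the bonds change the electronic energy at B3LYP-D3(BJ)/def2-SVP in the gas phase is 10.5 kcal/mol above the minimum at the reactant end of the path, with C4-N8 at 2.23 Å (bond order 0.04), C2-C4 at 1.64 Å (0.83).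

Do the bond changes come in separate episodes? According to the calculation, along the path the bonds change in one stage. For the bond to be broken, the calculation finds that C2-C4 is half changed at 37% of the stretch of the path in which the bonds change. For the bond to be made, C4-N8 is half changed at 56% of that stretch.

Where is the top? The calculation finds that the transition state lies at 47% of that stretch, and judged by how far the bond changes have come, the transition state is central. How do the two bonds compare at that point? In the calculation, C2-C4 is further along than C4-N8 at the transition state.

Go on past the top and look again at the same two distances from C4. The calculation finds that at 77% of the stretch of the path in which the bonds change the electronic energy at B3LYP-D3(BJ)/def2-SVP in the gas phase is 20.1 kcal/mol above the minimum at the reactant end of the path, with C4-N8 at 1.71 Å (bond order 0.62), C2-C4 at 2.24 Å (0.08).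

What remains is the height. For the path you have just followed, the calculation gives a barrier of 31.9 kcal/mol in electronic energy above the minimum at the reactant end of the path at B3LYP-D3(BJ)/def2-SVP in the gas phase. On the same geometries, a second calculation gives a barrier of 35.3 kcal/mol in electronic energy above the minimum at the reactant end of the path at ωB97M-V/def2-TZVP//B3LYP-D3(BJ)/def2-SVP in the gas phase.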